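`CCOc1cc[c:1]([O:5]/[C:4](C(F)(F)F)=[N:3]/C)cc1`

Reading the drawn structures first. In both reactants the ring carbon C1 carries O5, and O5 sits on C4. C4 bears a trifluoromethyl group and is double-bonded to N3, and N3 carries a methyl group. The step moves the aryl ring from oxygen to nitrogen: `CCOc1cc[c:1]([O:5]/[C:4](C(F)(F)F)=[N:3]/C)cc1>>CCOc1cc[c:1]([N:3](C)[C:4](C(F)(F)F)=[O:5])cc1` is the ethoxy case and `C/[N:3]=[C:4](\C(F)(F)F)[O:5][c:1]1ccc([N+](=O)[O-])cc1>>C[N:3]([C:4](C(F)(F)F)=[O:5])[c:1]1ccc([N+](=O)[O-])cc1` is the nitro case. C1-N3 forms and C1-O5 breaks, while O5-C4 rises to a double bond and C4-N3 drops to a single bond. The one thing that differs between the two members is the ring substituent para to C1, ethoxy in one and nitro in the other. That group stands on no atom that gains or loses a bond and on no neighbour of one; it sits across the ring from C1.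

The forecaster pictured N3 swinging toward C1 and expected negative charge to land on the ring at the transition state. The forecaster reasoned that a para group able to take up that charge should help. The forecaster expected the nitro group to do this and to lower the barrier. The ethoxy group was thought to push electron density into the ring and to stabilize the reactant, both of which should raise its barrier. The forecaster concluded that the nitro member would have the lower barrier and guessed a figure for the gap.

What follows is electronic energy at ωB97M-V/def2-TZVP on geometries from B3LYP-D3(BJ)/def2-SVP in the gas phase wherever nothing else is named, with each barrier counted from the reactant at its lowest located minimum. The blind forecast that the nitro member would have the lower barrier holds: the barrier in electronic energy above the reactant at its lowest located minimum at ωB97M-V/def2-TZVP//B3LYP-D3(BJ)/def2-SVP in the gas phase for the ethoxy member, 46.1 kcal/mol, is higher than that for the nitro member, 39.7 kcal/mol. As to the size of the difference, the blind forecast of 7.0 kcal/mol for the gap by which the nitro member would lie below the other, both barriers taken in electronic energy above the reactant at its lowest located minimum at ωB97M-V/def2-TZVP//B3LYP-D3(BJ)/def2-SVP in the gas phase, came out 0.6 kcal/mol too large, which counts as a hit. Going from the nitro group to the ethoxy group on the ring, the barrier in electronic energy above the reactant at its lowest located minimum at ωB97M-V/def2-TZVP//B3LYP-D3(BJ)/def2-SVP in the gas phase of the ethoxy member lies 6.4 kcal/mol above that of the nitro member.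

Now each transition state, with the bonds at the ring carbon taken one at a time. Charges are IAO charges and bond orders are Wiberg bond orders in the IAO basis, at B3LYP-D3(BJ)/def2-SVP. The transition state is central in both members. Starting with the incoming nitrogen, the share of its change in bond order that C1-N3 has made at the transition state of the nitro member, 49%, and that at the transition state of the ethoxy member, 45%, are about the same. On the leaving side, the share of its change in bond order that C1-O5 has made at the transition state of the nitro member, 42%, is smaller than that at the transition state of the ethoxy member, 50%. At the transition state of the ethoxy member, C1-O5 and C1-N3 are about equally far along.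

Next, the two heteroatoms that trade places on the ring. On the oxygen, the charge on O5 at the transition state of the ethoxy member, -0.39 e, is more negative than that at the transition state of the nitro member, -0.36 e. On the nitrogen, the charge on N3 at the transition state of the nitro member, -0.20 e, is more positive than that at the transition state of the ethoxy member, -0.24 e. Where the step ends is a separate matter: the reaction energy in electronic energy between the separate, relaxed molecules of the two sides at ωB97M-V/def2-TZVP//B3LYP-D3(BJ)/def2-SVP in the gas phase for the ethoxy member, -22.7 kcal/mol, is lower than that for the nitro member, -19.8 kcal/mol.

Back at the ring carbon itself, the charge on C1 at the transition state of the ethoxy member, 0.21 e, is more negative than that at the transition state of the nitro member, 0.26 e. Does the charge on C1 at the transition state go along with the barrier here?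

In this pair the lower barrier in electronic energy above the reactant at its lowest located minimum at ωB97M-V/def2-TZVP//B3LYP-D3(BJ)/def2-SVP in the gas phase goes with the more positive charge on C1 at the transition state.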